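What sits on the reacting atoms? The step as drawn is `CC[C:6]#[N+:1][O-:8].FC(F)(F)[C:3]#[CH:2]>>CC[c:6]1[n:1][o:8][c:3](C(F)(F)F)[cH:2]1`. C6 carries an ethyl group and is triple-bonded to N1, and N1 carries O8, with a formal plus charge on N1 and a formal minus charge on O8. In the other partner, C2 carries a hydrogen and C3 carries the trifluoromethyl group. The step drawn here, read from left to right, is a 1,3-dipolar cycloaddition of a nitrile oxide to an alkyne. What must be made? C6-C2 forms and O8-C3 forms, and the product holds a ring of five atoms: C6, N1, O8, C3 and C2.

How high should the climb be? The forecaster reasoned that the trifluoromethyl group would draw electron density from the alkyne. It expected this to lower the barrier somewhat. And where should the step end? The forecaster reasoned that two pi bonds would be traded for two new sigma bonds. It thought the product ring would add stabilization beyond that exchange.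

Before any number, what exactly is being counted? Energies are given in electronic energy at ωB97M-V/def2-TZVP//B3LYP-D3(BJ)/def2-SVP in the gas phase and a barrier is counted from the separated molecules, unless something else is named. For the height itself, the calculation finds a 12.4 kcal/mol barrier above the separated molecules, in electronic energy at ωB97M-V/def2-TZVP//B3LYP-D3(BJ)/def2-SVP in the gas phase. The blind forecast of 11.0 kcal/mol for the barrier in electronic energy above the separated molecules at ωB97M-V/def2-TZVP//B3LYP-D3(BJ)/def2-SVP in the gas phase proved 1.4 kcal/mol too low, which counts as a hit.

What becomes of that number once the molecules vibrate? Zero-point energy is the vibrational energy that a molecule keeps even in its lowest vibrational state. With that term included, the saddle point stands at a 12.9 kcal/mol barrier above the separated molecules, in electronic energy with zero-point energy at ωB97M-V/def2-TZVP//B3LYP-D3(BJ)/def2-SVP in the gas phase. Enthalpy brings a 12.6 kcal/mol barrier above the separated molecules, in enthalpy at ωB97M-V/def2-TZVP//B3LYP-D3(BJ)/def2-SVP in the gas phase. And free energy? Here the calculation has a 24.1 kcal/mol barrier above the separated molecules, in free energy (harmonic, 1 atm) at ωB97M-V/def2-TZVP//B3LYP-D3(BJ)/def2-SVP in the gas phase. The treatment of the low modes turns that into a 25.2 kcal/mol barrier above the separated molecules, in free energy (low modes after Grimme, 1 atm) at ωB97M-V/def2-TZVP//B3LYP-D3(BJ)/def2-SVP in the gas phase. Changing the standard state brings a 22.2 kcal/mol barrier above the separated molecules, in free energy (harmonic, 1 M) at ωB97M-V/def2-TZVP//B3LYP-D3(BJ)/def2-SVP in the gas phase, and for the low-mode treatment a 23.3 kcal/mol barrier above the separated molecules, in free energy (low modes after Grimme, 1 M) at ωB97M-V/def2-TZVP//B3LYP-D3(BJ)/def2-SVP in the gas phase.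

What do other levels say on unchanged structures? One set of structures, the saddle point and the minima on both sides as optimised at B3LYP-D3(BJ)/def2-SVP, gives a barrier in electronic energy above the separated molecules in the gas phase of 8.5 kcal/mol at B3LYP-D3(BJ)/def2-SVP, 11.2 kcal/mol at B3LYP-D3(BJ)/def2-TZVP, 15.1 kcal/mol at M06-2X/def2-TZVP, 14.8 kcal/mol at ωB97X-D/def2-TZVP and 12.4 kcal/mol at ωB97M-V/def2-TZVP. And how large is each step away from the level of the geometry? Going from B3LYP-D3(BJ)/def2-SVP to B3LYP-D3(BJ)/def2-TZVP//B3LYP-D3(BJ)/def2-SVP, in electronic energy in the gas phase, raises the barrier, counted from the separated molecules, by 2.7 kcal/mol. Next, going from B3LYP-D3(BJ)/def2-SVP to M06-2X/def2-TZVP//B3LYP-D3(BJ)/def2-SVP, in electronic energy in the gas phase, raises the barrier, counted from the separated molecules, by 6.6 kcal/mol. Then, going from B3LYP-D3(BJ)/def2-SVP to ωB97X-D/def2-TZVP//B3LYP-D3(BJ)/def2-SVP, in electronic energy in the gas phase, raises the barrier, counted from the separated molecules, by 6.3 kcal/mol.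

Does a surrounding medium move the saddle point? At B3LYP-D3(BJ)/def2-SVP, in electronic energy, a conductor-like polarizable continuum model of acetonitrile in place of the gas phase moves the barrier, counted from the separated molecules, by 0.5 kcal/mol: the two values count as about the same. Next, at B3LYP-D3(BJ)/def2-SVP, in electronic energy, the SMD (solvation model based on density) continuum model of acetonitrile in place of the gas phase moves the barrier, counted from the separated molecules, by 0.1 kcal/mol: the two values count as about the same. For the other solvent, at B3LYP-D3(BJ)/def2-SVP, in electronic energy, a conductor-like polarizable continuum model of toluene in place of the gas phase moves the barrier, counted from the separated molecules, by 0.3 kcal/mol: the two values count as about the same. Its second model adds this: at B3LYP-D3(BJ)/def2-SVP, in electronic energy, the SMD (solvation model based on density) continuum model of toluene in place of the gas phase moves the barrier, counted from the separated molecules, by 0.6 kcal/mol: the two values count as about the same.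

Where does the step lead? The path ends with a -84.8 kcal/mol reaction energy between the minima at the two ends of the path, in electronic energy at ωB97M-V/def2-TZVP//B3LYP-D3(BJ)/def2-SVP in the gas phase. The starting level has a -80.4 kcal/mol reaction energy between the minima at the two ends of the path, in electronic energy at B3LYP-D3(BJ)/def2-SVP in the gas phase. The step delivers a -86.5 kcal/mol reaction energy between the separate, relaxed molecules of the two sides, in electronic energy at ωB97M-V/def2-TZVP//B3LYP-D3(BJ)/def2-SVP in the gas phase. The blind forecast of -70.0 kcal/mol for the reaction energy in electronic energy between the separate, relaxed molecules of the two sides at ωB97M-V/def2-TZVP//B3LYP-D3(BJ)/def2-SVP in the gas phase proved 16.5 kcal/mol too high.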